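`[CH2:5]=[S+:9][O-:4].C[C:2](C)=[CH:3]C(F)(F)F`

The two reactions differ in one group, the one on C3 of the alkene. In the trifluoromethyl member the alkene is `C[C:2](C)=[CH:3]C(F)(F)F`, and in the 4-pyridyl member it is `C[C:2](C)=[CH:3]c1ccncc1`. C2 carries two methyl groups in both, and both alkenes meet the same partner, `[CH2:5]=[S+:9][O-:4]`. Reading the structures, the methylene carbon C5 bonds to C2 and the oxygen O4 bonds to C3. Two bonds form, C5-C2 and O4-C3, and C5-S9 and C2-C3 each drop to a single bond. The product is a five-membered ring made up of C2, C5, S9, O4 and C3. The varied group therefore sits directly on an atom that gains a bond, and C2, the other alkene carbon that gains one, is its next neighbour but one.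

Three questions are open. What does this one exchange do to the barrier? Which of the two new bonds responds at the transition state, the one on C3 or the one on C2? Where does the step end?

For the energies, the level is ωB97M-V/def2-TZVP//B3LYP-D3(BJ)/def2-SVP in the gas phase and the energies are given in electronic energy, unless something else is named; a barrier is counted from the separated molecules. Going from the trifluoromethyl member to the 4-pyridyl member lowers the barrier in electronic energy above the separated molecules at ωB97M-V/def2-TZVP//B3LYP-D3(BJ)/def2-SVP in the gas phase by 1.7 kcal/mol, from 24.6 kcal/mol to 22.9 kcal/mol.

Now the transition states, bond by bond. For the progress of each bond, bond orders are Wiberg bond orders in the IAO basis, at B3LYP-D3(BJ)/def2-SVP. The group stands on C3. The bond to ask about is therefore O4-C3. How long is it in each member? O4-C3 at the transition state of the trifluoromethyl member, 2.18 Å, is shorter than that bond at the transition state of the 4-pyridyl member, 2.38 Å. And how far has it come in bond order? The share of its change in bond order that O4-C3 has made at the transition state of the trifluoromethyl member, 31%, is larger than that at the transition state of the 4-pyridyl member, 23%.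

The other new bond joins C5 to C2, one atom away from the group. Its length comes out differently: C5-C2 at the transition state of the 4-pyridyl member, 2.13 Å, is shorter than that bond at the transition state of the trifluoromethyl member, 2.20 Å. For its bond order, the share of its change in bond order that C5-C2 has made at the transition state of the trifluoromethyl member, 39%, and that at the transition state of the 4-pyridyl member, 44%, are about the same.

Within the 4-pyridyl member the two new bonds can be set side by side: at the transition state of the 4-pyridyl member, O4-C3 is less advanced than C5-C2. And where on the path do the two saddle points stand? The transition state is early in both members.

Both members end in the five-membered ring, and the reaction energy in electronic energy between the separate, relaxed molecules of the two sides at ωB97M-V/def2-TZVP//B3LYP-D3(BJ)/def2-SVP in the gas phase for the 4-pyridyl member, -35.6 kcal/mol, is lower than that for the trifluoromethyl member, -33.4 kcal/mol.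

Alongside the first pair of barriers stands a second pair: the barrier in electronic energy above the separated molecules at B3LYP-D3(BJ)/def2-SVP in the gas phase for the trifluoromethyl member, 12.3 kcal/mol, is higher than that for the 4-pyridyl member, 10.9 kcal/mol.

Does the C5-C2 distance at the transition state go along with the barrier here?

In this pair the lower barrier in electronic energy above the separated molecules at ωB97M-V/def2-TZVP//B3LYP-D3(BJ)/def2-SVP in the gas phase goes with the shorter C5-C2 distance at the transition state.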